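`O=[C:9]1[O:7][CH2:3][CH:8]=[CH:5][C@@H:6]1Cc1ccccc1>>O=[C:9]=[O:7].c1ccc(C/[CH:6]=[CH:5]/[CH:8]=[CH2:3])cc1`

`O=[C:9]1[O:7][CH2:3][CH:8]=[CH:5][C@@H:6]1c1ccncc1>>O=[C:9]=[O:7].c1cc(/[CH:6]=[CH:5]/[CH:8]=[CH2:3])ccn1`

As drawn, from left to right, either reaction is a retro-hetero-Diels-Alder loss of carbon dioxide from a 3,6-dihydro-2-pyranone to a diene.

Same in both: a six-membered cyclic ester with the ring atoms C9, O7, C3, C8, C5 and C6. C9 is the carbonyl carbon, holding its exocyclic oxygen and joined to the ring oxygen O7. O7 is bonded to the methylene C3, C3 is bonded to C8, C8 is double-bonded to C5, and C5 is bonded to C6, the stereocentre, which closes the ring onto C9. The bond changes are shared as well. C6-C9 breaks and C3-O7 breaks. Around the ring, C5-C8 drops to a single bond, C6-C5 rises to a double bond, C8-C3 rises to a double bond and O7-C9 rises to a double bond. The one change between the reactions is the group on C6. The benzyl member has a methylene there carrying a phenyl ring; the 4-pyridyl member has a pyridine ring bonded straight to C6 through the carbon opposite its nitrogen. Either way the group sits on an atom that loses a bond. Products: carbon dioxide, from C9, O7 and the carbonyl oxygen, and an open-chain diene with a terminal methylene at C3, a trans double bond between C6 and C5, and the group still on C6.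

A barrier means, for both members, the height above the reactant at its lowest located minimum; all barriers here come from one level, B3LYP-D3(BJ)/def2-SVP, in the gas phase; each structure is optimised at B3LYP-D3(BJ)/def2-SVP, and the harmonic frequencies are computed on it at the same level; at 1.0 kcal/mol or less a gap counts as too close to call; zero-point-corrected means that the zero-point energy of the harmonic vibrations is added to the electronic energy.

For the benzyl member the barrier in electronic energy is 39.0 kcal/mol, for the 4-pyridyl member it is 37.8 kcal/mol, a gap of 1.2 kcal/mol with the 4-pyridyl member as the lower.

In the zero-point-corrected energy one finds a barrier of 36.3 kcal/mol for the benzyl member and of 35.1 kcal/mol for the 4-pyridyl member: the two lie 1.2 kcal/mol apart, and the 4-pyridyl member has the lower barrier.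

The benzyl member's barrier moves by -2.7 kcal/mol from electronic energy to the zero-point-corrected energy, the 4-pyridyl member's by -2.7 kcal/mol: taken as the 4-pyridyl member's barrier less the benzyl member's, the gap is -1.2 kcal/mol before the change and after, the same to the tenth.

Taking the counted pairs of the class together, 387 pairs of 306 reactions, barriers move by 2.5 kcal/mol in the median, gaps by 0.1 kcal/mol, each taken without its sign; in eight of ten pairs the gap moves by 0.4 kcal/mol at most; where the gap is called in electronic energy, in 267 pairs, the order holds in the zero-point-corrected energy in 257, turns in none and is too close to call in 10; this pair is one of those counted.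

Turning to a further pair of the class, the gap in the zero-point-corrected energy is usually found within 0.4 kcal/mol of the gap in electronic energy; a barrier by itself moves by 2.5 kcal/mol in the median, at least twice as far as a gap (0.1 kcal/mol); none of these numbers says how accurate the harmonic treatment is.

This pair's own move of the gap, 0.0 kcal/mol, lies within the 0.4 kcal/mol that covers eight cases of ten; the pair's order holds: the 4-pyridyl member has the lower barrier in electronic energy and in the zero-point-corrected energy.

How often such an estimate holds was counted on some computed cases of the class; for further cases it may hold less often.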